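`CC(C)O[c:2]1[n:6][n:4][cH:1][n:8][n:11]1.C[C:5]#[CH:7]`

I start with the drawing. An isopropoxy group sits on C2 and a hydrogen sits on C1. On the alkyne, C5 carries the methyl group and C7 carries a hydrogen. I write the step down: `CC(C)O[c:2]1[n:6][n:4][cH:1][n:8][n:11]1.C[C:5]#[CH:7]>>CC(C)O[C@@:2]12[N:6]=[N:4][C@@H:1]([N:8]=[N:11]1)[C:5](C)=[CH:7]2`. The ring partner is a six-membered ring with four nitrogen atoms.

The step drawn here, read from left to right, is a Diels-Alder reaction of an azine with an alkyne.

Which bonds change? C2-C7 forms. C1-C5 forms. N6-N4 and N11-N8 each rise to a double bond. C2-N6, C2-N11, N8-C1 and N4-C1 each drop to a single bond. C7-C5 drops to a double bond. I now have a bicyclic product with two azo groups.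

What would the structures lead one to expect? The forecaster reasoned that the ring would accept electron density from the alkyne. The forecaster expected the isopropoxy group on C2 to work against that and push the barrier up. A methyl group alone should make the alkyne a weak partner, and that should push the barrier up as well. The forecaster thought two strong carbon-carbon sigma bonds would outweigh the pi bonds consumed. It reasoned that the bicyclic product would hold back some of the gain. The forecaster expected a clearly downhill step.

Now the height of the climb. Here the level is ωB97M-V/def2-TZVP//B3LYP-D3(BJ)/def2-SVP in the gas phase, energies are told in electronic energy and a barrier is measured from the separated molecules, save where something else is named. The calculation gives a barrier that comes to 19.9 kcal/mol above the separated molecules, in electronic energy at ωB97M-V/def2-TZVP//B3LYP-D3(BJ)/def2-SVP in the gas phase. The blind forecast of 24.0 kcal/mol for the barrier in electronic energy above the separated molecules at ωB97M-V/def2-TZVP//B3LYP-D3(BJ)/def2-SVP in the gas phase turned out 4.1 kcal/mol too high.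

Where do I count from? The separated molecules are one zero. The complex of the two partners is another. The second zero gives a barrier that comes to 25.3 kcal/mol above the complex of the two partners, in electronic energy at ωB97M-V/def2-TZVP//B3LYP-D3(BJ)/def2-SVP in the gas phase.

Next, the distance between the two zeros. Counted from the complex of the two partners the barrier in electronic energy at B3LYP-D3(BJ)/def2-SVP in the gas phase is 7.1 kcal/mol higher than counted from the separated molecules. Keep basis-set superposition in mind: with a double-zeta basis, partners that sit close use each other's basis functions, so the complex and the saddle point both come out a few kcal/mol too low relative to the separated molecules.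

I keep the geometries and change the method. On the geometries optimised at B3LYP-D3(BJ)/def2-SVP, the saddle point's and those of the minima on both sides, the barrier in electronic energy above the separated molecules in the gas phase comes to 16.4 kcal/mol at B3LYP-D3(BJ)/def2-SVP, 19.6 kcal/mol at B3LYP-D3(BJ)/def2-TZVP, 20.8 kcal/mol at ωB97X-D/6-311+G(d,p) and 19.9 kcal/mol at ωB97M-V/def2-TZVP. Going from B3LYP-D3(BJ)/def2-SVP to B3LYP-D3(BJ)/def2-TZVP//B3LYP-D3(BJ)/def2-SVP, in electronic energy in the gas phase, raises the barrier, counted from the separated molecules, by 3.2 kcal/mol. Likewise, going from B3LYP-D3(BJ)/def2-SVP to ωB97X-D/6-311+G(d,p)//B3LYP-D3(BJ)/def2-SVP, in electronic energy in the gas phase, raises the barrier, counted from the separated molecules, by 4.4 kcal/mol.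

One more variation comes last, in two pairs. Going from the gas phase to a conductor-like polarizable continuum model of acetonitrile at B3LYP-D3(BJ)/def2-SVP, in electronic energy, moves the barrier, counted from the separated molecules, by 0.3 kcal/mol: the two values count as about the same. Going from the gas phase to the SMD (solvation model based on density) continuum model of acetonitrile at B3LYP-D3(BJ)/def2-SVP, in electronic energy, raises the barrier, counted from the separated molecules, by 2.4 kcal/mol. The second pair comes next. Going from the gas phase to a conductor-like polarizable continuum model of toluene at B3LYP-D3(BJ)/def2-SVP, in electronic energy, moves the barrier, counted from the separated molecules, by 0.4 kcal/mol: the two values count as about the same. Going from the gas phase to the SMD (solvation model based on density) continuum model of toluene at B3LYP-D3(BJ)/def2-SVP, in electronic energy, raises the barrier, counted from the separated molecules, by 3.2 kcal/mol.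

That leaves where the step leads. The path ends with a reaction energy that comes to -23.9 kcal/mol between the minima at the two ends of the path, in electronic energy at B3LYP-D3(BJ)/def2-SVP in the gas phase. The calculation also has a reaction energy that comes to -26.1 kcal/mol between the minima at the two ends of the path, in electronic energy at ωB97M-V/def2-TZVP//B3LYP-D3(BJ)/def2-SVP in the gas phase. The two sides show a reaction energy that comes to -34.7 kcal/mol between the separate, relaxed molecules of the two sides, in electronic energy at ωB97M-V/def2-TZVP//B3LYP-D3(BJ)/def2-SVP in the gas phase. The blind forecast of -31.0 kcal/mol for the reaction energy in electronic energy between the separate, relaxed molecules of the two sides at ωB97M-V/def2-TZVP//B3LYP-D3(BJ)/def2-SVP in the gas phase turned out 3.7 kcal/mol too high.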